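The forecaster thought of one thing on seeing `c1cc[n:5]cc1.CC[CH:3](CC)[Cl:6]>>CC[CH:3](CC)[n+:5]1ccccc1.[Cl-:6]`: N5 should reach C3 from the side opposite the chlorine. As drawn, from left to right, this step is a Menshutkin-type alkylation of an azine at nitrogen by an alkyl halide. Partner A is `c1cc[n:5]cc1`, which bears N5, and partner B is `CC[CH:3]([Cl:6])CC`, which bears C3 and Cl6.

The ring of partner A has six atoms, and N5 is the one nitrogen in it. In partner B, C3 carries two ethyl groups, one hydrogen and Cl6. Two bonds change: N5-C3 forms and C3-Cl6 breaks. Both partners are neutral as drawn. The right side of the drawing shows a ring nitrogen with a positive charge and a free chloride with a negative one.

The forecaster reasoned from the structures toward the barrier. The forecaster expected the two ethyl groups on C3 to stand in the way of N5. The forecaster thought that ethyl groups would get in the way of the incoming ring even more than methyl groups would. The forecaster judged that N5 would be a moderate attacker and that chloride would be a fair leaving group. The forecaster concluded that the barrier should be higher than for a primary halide.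

What should the two changing bonds look like at the top of the climb? The carbon-chlorine bond should be stretched well past its normal length. The forecaster reasoned that the forming bond would still be long, since a neutral nitrogen would have to come fairly close before much bonding appeared. And where should the transition state sit along the path? The forecaster argued that charge would appear between neutral partners and that the medium would only partly pay for it. The forecaster concluded that the transition state would be central.

Now the calculation takes over, and the bond that must break is the place to begin. The path opens with a C3-Cl6 distance of 1.87 Å at the reactant end of the path and goes on to a C3-Cl6 distance of 2.47 Å at the transition state. On the bond to chlorine, the forecast of 2.45 Å for C3-Cl6 is 0.02 Å shorter than the calculated value and counts as a hit.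

The bond that must form needs the same look, in the same structure. The optimised geometry shows an N5-C3 distance of 2.39 Å. The forecast of 2.05 Å for N5-C3 is 0.34 Å shorter than the calculated value. The path closes with an N5-C3 distance of 1.50 Å at the product end of the path.

Lengths give the positions of the atoms, and the next question is how much of each bond is there. By bond order is meant the Wiberg bond order in the IAO basis, by charge the IAO charge, at B3LYP-D3(BJ)/ma-def2-SVP (with p functions on hydrogen). The calculation assigns a bond order of 0.20 for N5-C3 at the transition state and a bond order of 0.38 for C3-Cl6. N5-C3 stands at 22% of its change in bond order, and C3-Cl6 stands at 58% of its change in bond order. The two forming and breaking bonds have made 40% of their change in bond order on average. Alongside these figures stands a synchronicity of 0.55 at the transition state. As to the look of the transition state, the blind forecast that the transition state would be central does not hold: the transition state is early. The path runs in one stage. At the transition state, C3-Cl6 is further along than N5-C3. Along the path C3-Cl6 changes before N5-C3.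

Three atoms carry the change of charge on the way there: Cl6, C3 and N5. The path takes Cl6 from -0.22 e on Cl6 at the reactant end of the path to -0.70 e on Cl6 at the transition state. For the carbon the pair is -0.03 e on C3 at the reactant end of the path and 0.14 e on C3 at the transition state. The ring nitrogen has -0.33 e on N5 at the reactant end of the path and -0.24 e on N5 at the transition state. Counted by molecule, partner A has given up 0.16 e of charge at the transition state, and partner B has taken up 0.16 e of charge at the transition state.

What remains is the energy. Energies are given in electronic energy at ωB97M-V/def2-TZVP//B3LYP-D3(BJ)/ma-def2-SVP (with p functions on hydrogen) in a conductor-like polarizable continuum model of acetonitrile, unless something else is named, and a barrier is counted from the complex of the two partners; the geometries were optimised in that medium too.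

What does it cost to bring the two partners into that geometry? The 0.1 kcal/mol of electronic energy to distort partner A, the 19.4 kcal/mol of electronic energy to distort partner B and the electronic interaction energy of -9.1 kcal/mol between them add up to the barrier of 10.4 kcal/mol in electronic energy above the separated molecules at B3LYP-D3(BJ)/ma-def2-SVP (with p functions on hydrogen) in a conductor-like polarizable continuum model of acetonitrile. The electronic distortion energy of partner B at B3LYP-D3(BJ)/ma-def2-SVP (with p functions on hydrogen) in a conductor-like polarizable continuum model of acetonitrile, 19.4 kcal/mol, is larger than that of partner A, 0.1 kcal/mol.

And what does the whole step give back? The calculation has a reaction energy of -15.6 kcal/mol in electronic energy between the minima at the two ends of the path at ωB97M-V/def2-TZVP//B3LYP-D3(BJ)/ma-def2-SVP (with p functions on hydrogen) in a conductor-like polarizable continuum model of acetonitrile.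

How high is the climb from the point where the two partners have met? That climb comes out as a barrier of 22.4 kcal/mol in electronic energy above the complex of the two partners at ωB97M-V/def2-TZVP//B3LYP-D3(BJ)/ma-def2-SVP (with p functions on hydrogen) in a conductor-like polarizable continuum model of acetonitrile. The blind forecast of 27.0 kcal/mol for the barrier in electronic energy above the complex of the two partners at ωB97M-V/def2-TZVP//B3LYP-D3(BJ)/ma-def2-SVP (with p functions on hydrogen) in a conductor-like polarizable continuum model of acetonitrile lies 4.6 kcal/mol over the calculated value.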